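Take the step as drawn: `c1cn(-c2ccccc2/[CH:6]=[N:1]\c2ccc(cc2)F)cc1.[C@H]1(CCC[N:9]1/[CH:4]=[CH:11]/C)[C:8](=O)[OH:2]>>[O-:2][C:8]([C@@H]1CCC/[N+:9]1=[CH:4]\[C@@H:11](C)[C@H:6](c1c(-n2cccc2)cccc1)[NH:1]c1ccc(cc1)F)=O`. The forecaster thought at once of one concerted act: C11 would attack C6 while the acid would hand H2 to N1. In kind, the step is an addition of a proline enamine to an imine. On the drawing, C6-C11 and N1-H2 form and H2-O2 breaks. In the product, N9 bears a formal positive charge and O2 a formal negative one.

What has to be known before any height can be named? The forecaster reasoned that the acid would be essential in the gas phase. Without that proton delivery, attack would build up a charge-separated pair. The forecaster judged the imine only moderately electrophilic. It assumed that the fluorophenyl group on N1 would have little electronic effect. The ortho pyrrolyl group should not greatly activate the imine either. The electronic energy of the transition state should come close to that of the separated molecules, perhaps slightly above it. Joining two molecules should then add a free-energy cost, and the forecaster expected that cost to make up the main part of the barrier.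

And what of the geometry? The forecaster expected an electron-rich enamine and an imine activated by the acid. These should give a fairly advanced C6-C11 bond, clearly longer than a finished one. The forecaster reasoned that N1 would become much more basic as C6 came under attack. The proton transfer should then be coupled to that attack, with H2-O2 stretched well beyond its normal length.

What kind of numbers can answer this? The source of the energies and coordinates is a neural network potential, OrbMol v2. Here, gas-phase free energy (low modes treated after Grimme, 298 K, 1 atm) is meant, counted from the separate molecules.

The first question is height. For this step the computation yields a 25.6 kcal/mol barrier. The blind guess of 19.0 kcal/mol for the barrier ended up 6.6 kcal/mol too low. What is the balance between the two sides? This step carries a 7.9 kcal/mol reaction energy between the isolated, relaxed molecules of both sides. The barrier comes from one initial conformer.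

Next, how long is the forming bond at the transition state? The optimised transition state has C6-C11 at 2.34 Å in the transition state. The guess of 2.05 Å for C6-C11 turned out 0.29 Å too short. For scale, the product has C6-C11 of length 1.60 Å at the end of the path. The bond orders are of Wiberg's kind, computed with GFN2-xTB. How far has the carbon-carbon bond come in those terms? The saddle point shows C6-C11 with a bond order of 0.27 in the transition state.

What about the atoms around it? C4 stands between C11 and N9, and the saddle point has C4-C11 with a bond order of 1.44 and N9-C4 with a bond order of 1.36. Across the imine and the carboxyl group stand N1-C6 with a bond order of 1.37 and O2-C8 with a bond order of 1.42.

That leaves the proton. Where does H2 stand between O2 and N1? The transition state carries H2-O2 with a bond order of 0.10 beside N1-H2 with a bond order of 0.79. What do the distances say? On the nitrogen side, the saddle point has N1-H2 measuring 1.05 Å at the saddle, and the product has N1-H2 of length 1.01 Å in the path's last minimum. On the acid side, the reactant has H2-O2 of length 0.98 Å in the path's first minimum, while the saddle point has H2-O2 measuring 1.62 Å in the transition structure. The guess of 1.22 Å for H2-O2 proved 0.40 Å too short. The potential was fitted to ωB97M-V with def2-TZVPD. A fit to DFT on steps of this kind lowered the energy of the saddle point by three tenths of a kcal/mol.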